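Let us start at the board. `[CH2:2]=[CH2:7].[H]/N=C/[C:14](=[C:8]=N)[CH3:3]>>[H]/N=C/[C:14](/[C:8](=N\[H])[CH2:7][CH3:2])=[CH2:3]` is the first reaction we write up, and `O=[C:4](O)[NH2:13].C[C:1](N)=[CH2:10]>>C[C:1](N)([CH2:10][C:4](=O)O)[NH2:13]` is the second reaction. Which of the two has the higher barrier, the addition of ethene to a ketenimine with a hydrogen handed over from carbon to carbon, or the addition of carbamic acid across the double bond of an enamine, and how does the gap between them look in electronic energy and in free energy?

We begin with the molecules of the first reaction. Ethene, `[CH2:2]=[CH2:7]`, is two methylene groups, C2 and C7, joined by a double bond. Its partner, `[H]/N=C/[C:14](=[C:8]=N)[CH3:3]`, is built around C14. C14 bears three things. One is a methyl group, whose carbon is C3 and one of whose hydrogens is H3. One is an aldimine group, a carbon with one hydrogen that is doubly bonded to a nitrogen with one hydrogen. The third is a double bond to C8. C8 in turn is doubly bonded to a nitrogen that carries one hydrogen. C14, C8 and that nitrogen make up a cumulated pair of double bonds, a ketenimine.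

Two bonds form here. C7-C8 forms between one end of ethene and the central carbon of the cumulated unit. C2-H3 forms at the other end of ethene. One bond breaks: C3-H3 breaks, and the methyl group gives up a hydrogen. Three other bonds change their drawn order. C7-C2 drops to a single bond, C8-C14 drops to a single bond, and C14-C3 rises to a double bond. At the saddle point the reacting atoms form a ring of six atoms: C2, C7, C8, C14, C3 and H3. We write the product once again by itself, `[H]/N=C/[C:14](/[C:8](=N\[H])[CH2:7][CH3:2])=[CH2:3]`. C8 now carries an ethyl group, built from C7 and C2, with the former H3 on C2. C8 keeps its double bond to nitrogen and is now a plain imine carbon. C3 has become a terminal methylene group on C14. The aldimine group stands untouched. The ethyl group and the methylene group are new; the methyl group, the double bond of ethene and the cumulated unit are gone.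

Now the second reaction. Carbamic acid, `O=[C:4](O)[NH2:13]`, has one carbon, C4, which bears a carbonyl oxygen, a hydroxyl group and the amino nitrogen N13. The enamine, `C[C:1](N)=[CH2:10]`, has C1 at its centre. C1 bears a methyl group, an amino group of its own and a double bond to the methylene carbon C10. Two bonds form: C10-C4 forms and C1-N13 forms. One bond breaks: C4-N13 breaks. C1-C10 drops to a single bond. The reacting atoms form a ring of four atoms, C1, C10, C4 and N13. In the product, `C[C:1](N)([CH2:10][C:4](=O)O)[NH2:13]`, C1 carries two amino groups, a methyl group and the methylene C10, and C10 leads on to C4, which is now the carbon of a carboxylic acid group. The amino group has moved from the carbonyl carbon to the enamine carbon, and the carbamic acid unit is gone.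

We step back and look at both drawings. Both reactions join their molecules through a new carbon-carbon bond, and in both the double bond of the alkene partner ends up single. Both sets of molecules carry nitrogen. The differences are several. What travels in the first reaction is a hydrogen atom; what travels in the second reaction is a whole amino group. The ring of reacting atoms counts six atoms in the first reaction and four in the second. Oxygen appears in the second reaction alone. The first reaction starts with four double bonds and ends with three; the second reaction starts with two and ends with one, the carbonyl group. We also count the bonds to hydrogen on the starting sides: four on ethene and six on the ketenimine, three on carbamic acid and seven on the enamine. Read off the drawings, one or more of the bonds that form or break in the first reaction end at a hydrogen atom, in the second reaction none does; both start from two molecules and end as one.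

Each barrier is counted from the separated molecules; all stand at ωB97M-V/def2-TZVP on geometries from B3LYP-D3(BJ)/def2-SVP in the gas phase. Temperature 298.15 K; zero-point and thermal terms from a frequency calculation at B3LYP-D3(BJ)/def2-SVP. From electronic energy to free energy, the first reaction's barrier in kcal/mol reads 36.9 (electronic energy), 37.2 (zero-point energy added), 35.9 (enthalpy), 48.3 (free energy, harmonic, 1 atm), 46.8 (free energy, low modes after Grimme, 1 M). The barrier of the second reaction, kind by kind, in kcal/mol: 39.0 (electronic energy), 40.6 (with zero-point energy), 39.3 (enthalpy), 54.3 (free energy, harmonic, 1 atm), 52.3 (free energy, low modes after Grimme, 1 M). Moving the standard state from 1 atm to 1 M lowers both free-energy barriers by 1.9 kcal/mol at 298.15 K (RT ln 24.46): in each reaction two molecules become one saddle point. The low modes' treatment after Grimme moves the first reaction's barrier by +0.4 and the second's by -0.1 kcal/mol in the last step, apart from the standard state.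

For the hydrogen shift onto ethene and the amino shift onto the enamine, in electronic energy the second reaction's barrier is the higher by 2.1 kcal/mol, in free energy (low modes after Grimme, 1 M) by 5.5 kcal/mol: the gap has grown by 3.4 kcal/mol. Ethene takes H3 from one carbon, C3, onto another, C2, and the first reaction's zero-point step, +0.3 kcal/mol, lies between the first and the last tenth of the 275 reactions from two molecules, where a hydrogen goes from carbon to carbon: median -0.4, first and last tenth -1.3 and +0.4 kcal/mol. The ring of C1, C10, C4 and N13 holds three carbons and one nitrogen, and the second reaction's zero-point step, +1.6 kcal/mol, lies between the first and the last tenth of the 346 reactions from two molecules with no hydrogen among the atoms whose bonds form or break, whose changing bonds close a ring of four: median +1.3, first and last tenth +0.5 and +2.3 kcal/mol. Now we set the hydrogen shift beside the amino shift: with zero-point energy the first reaction's barrier changes by +0.3 and the second reaction's by +1.6 kcal/mol: the lower step, by 1.3 kcal/mol, is the first reaction's. C3-H3 is the bond to hydrogen that breaks on the way to the ethyl group, and the first reaction has ten modes above 2,500 cm-1 in the two separate molecules and nine at the saddle point; the second has ten and ten; in both the first count equals the number of bonds to hydrogen atoms; the first reaction has one such mode fewer at its saddle point and one bond to hydrogen that breaks, C3-H3; the second reaction has none fewer and none that breaks. For the six-membered ring with its hydrogen and the four-membered ring of carbon and nitrogen, of the two zero-point steps the modes above 2,500 cm-1 give -4.4 in the first reaction and -0.8 kcal/mol in the second, 3.6 kcal/mol apart, the lower in the first reaction; all other modes together give +4.7 in the first and +2.4 kcal/mol in the second. In the ketenimine's reaction with ethene, what the modes above 2,500 cm-1 take in the first reaction, all other modes together about give back. Our pair sets a travelling hydrogen against a travelling amino group, and the zero-point step is the lower where a hydrogen is among the atoms whose bonds form or break, as in 72 of 100 pairs of this kind.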